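The trifluoromethoxy member: `C[O:7][C:8]1(COC(F)(F)F)[N:6]=[N:2]1>>C[O:7][C:8]COC(F)(F)F.[N:6]#[N:2]`. The acetoxy member: `CC(=O)OC[C:8]1([O:7]C)[N:6]=[N:2]1>>CC(=O)OC[C:8][O:7]C.[N:6]#[N:2]`. Taken from left to right as drawn, each of the two reactions is a loss of dinitrogen from a diazirine to a carbene.

A single group separates the two structures: the trifluoromethoxy member carries a trifluoromethoxy group at the position where the acetoxy member carries an acetoxy group. The left-hand side of each reaction holds one molecule, built around a three-membered ring of one carbon and two nitrogen atoms. In that ring C8 is bonded to N6 and to N2, and a double bond joins N6 and N2; outside the ring, C8 bears the methoxy oxygen O7 and a methylene carbon. The right-hand side holds two molecules: dinitrogen, formed from N6 and N2, and the carbene, in which O7 and the methylene carbon are the two neighbours of C8. For both members, the bonds C8-N6 and C8-N2 are gone on the right-hand side, and with them the ring. N6 and N2 are joined there by a triple bond. On each side, the changed group is attached through its oxygen to the methylene carbon, and that carbon stands between the group and C8.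

A difference of 1.0 kcal/mol or less is too close to call; above that, the lower reaction energy is the more negative or less positive one; what is compared throughout is the electronic reaction energy in the gas phase; structures are not part of the comparison: reactants and products are those optimised at B3LYP-D3(BJ)/def2-SVP for both levels; a reaction energy is, for both members, the difference between the separate, relaxed molecules of the two sides, left-hand side subtracted from right-hand side. At B3LYP-D3(BJ)/def2-SVP the trifluoromethoxy member shows a reaction energy of 2.6 kcal/mol, the acetoxy member one of 5.1 kcal/mol; the difference comes to 2.5 kcal/mol, and the lower value belongs to the trifluoromethoxy member. The reaction energies at ωB97M-V/def2-TZVP are -1.9 kcal/mol (the trifluoromethoxy member) and -0.3 kcal/mol (the acetoxy member), so that the trifluoromethoxy member lies 1.6 kcal/mol lower. The difference, the acetoxy member's reaction energy less the trifluoromethoxy member's, is itself a reaction energy: that of a formal exchange, the acetoxy member's reaction run forwards and the trifluoromethoxy member's run backwards. On going from B3LYP-D3(BJ)/def2-SVP to ωB97M-V/def2-TZVP the reaction energy of the trifluoromethoxy member shifts by -4.5 kcal/mol, the one of the acetoxy member by -5.4 kcal/mol; that takes the difference from +2.5 kcal/mol to +1.6 kcal/mol: a change of 0.9 kcal/mol. For 102 counted pairs from 78 reactions of the class, by size, reaction energies shift by 6.2 kcal/mol in the median and differences change by 0.4 kcal/mol; eight in ten differences change by no more than 0.9 kcal/mol; a lower member is named at B3LYP-D3(BJ)/def2-SVP in 64 pairs; at ωB97M-V/def2-TZVP that member stays lower in 55, gives way in none, and the call is too close in 9; this pair was itself counted for the class. Given a further pair from this class, the difference at B3LYP-D3(BJ)/def2-SVP serves as the estimate at ωB97M-V/def2-TZVP, to within 0.9 kcal/mol eight times out of ten; in 55 of the 64 ranked pairs the lower member stays the same; one reaction energy alone shifts by 6.2 kcal/mol in the median, at least double the 0.4 kcal/mol of a difference; the counts compare one setting with the other and give no verdict on either level. This pair: a change of 0.9 kcal/mol in the difference, within the 0.9 kcal/mol that covers eight pairs in ten; and the trifluoromethoxy member keeps the lower reaction energy from B3LYP-D3(BJ)/def2-SVP to ωB97M-V/def2-TZVP.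

How often such an estimate holds was counted on some computed cases of the class; for further cases it may hold less often.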